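The same two molecules start both paths: `Fc1c(F)c(F)c([N:3]=[N+:7]=[N-:2])c(F)c1F` and `CO/[CH:8]=[CH:6]/[N+](=O)[O-]`. The azide is a chain of three nitrogens, N3, N7 and N2, with a pentafluorophenyl ring on N3. The alkene carries a methoxy group on C8 and a nitro group on C6. The two ends of the azide, N3 and N2, each take one alkene carbon, and the carbons can be matched to them in two ways.

One way puts the nitro-bearing carbon at the terminal nitrogen: `Fc1c(F)c(F)c([N:3]=[N+:7]=[N-:2])c(F)c1F.CO/[CH:8]=[CH:6]/[N+](=O)[O-]>>CO[C@@H:8]1[N:3](c2c(F)c(F)c(F)c(F)c2F)[N:7]=[N:2][C@H:6]1[N+](=O)[O-]`. Here N3-C8 and N2-C6 form. The other way puts the nitro-bearing carbon at the substituted nitrogen: `Fc1c(F)c(F)c([N:3]=[N+:7]=[N-:2])c(F)c1F.CO/[CH:8]=[CH:6]/[N+](=O)[O-]>>CO[C@@H:8]1[N:2]=[N:7][N:3](c2c(F)c(F)c(F)c(F)c2F)[C@H:6]1[N+](=O)[O-]`. Here N3-C6 and N2-C8 form. Each product holds a five-membered ring of three nitrogens and two carbons, and C6-C8 and N3-N7 each drop to a single bond. The two products differ in what stands beside the aryl-bearing nitrogen N3: the methoxy-bearing carbon C8 in one, the nitro-bearing carbon C6 in the other. How far have the new bonds come at each transition state, how high is each barrier, and what sets the two transition states apart?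

Progress along a forming bond needs a measure, and by bond order is meant the Wiberg bond order in the IAO basis, at B3LYP-D3(BJ)/def2-SVP. Follow the path to the terminal nitrogen as far as its saddle point. There N3-C8 has made 34% of its change in bond order at the transition state of the nitro-bearing carbon at terminal nitrogen path, and N2-C6 has made 38% of its change in bond order. The two forming bonds have made 36% of their change in bond order on average.

The rival path brings N3 to C6 and N2 to C8. Its reacting atoms form a ring of five atoms at the transition state. At this saddle point N3-C6 has made 34% of its change in bond order at the transition state of the nitro-bearing carbon at substituted nitrogen path, and N2-C8 has made 46% of its change in bond order. The two forming bonds have made 40% of their change in bond order on average.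

With both saddle points in view, how high does each stand above the shared start? Unless something else is named, an energy here is an electronic energy at ωB97M-V/def2-TZVP on geometries from B3LYP-D3(BJ)/def2-SVP in the gas phase and a barrier is counted from the separated molecules. Set side by side in the calculation, from the nitro-bearing carbon at substituted nitrogen path to the nitro-bearing carbon at terminal nitrogen path the barrier in electronic energy above the separated molecules at ωB97M-V/def2-TZVP//B3LYP-D3(BJ)/def2-SVP in the gas phase goes down by 2.7 kcal/mol, from 21.3 kcal/mol to 18.6 kcal/mol. The nitro-bearing carbon at terminal nitrogen path is favoured over the nitro-bearing carbon at substituted nitrogen path, of the paths computed.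

What sets the two transition states apart? Where on the path do the two stand? The transition state is early in both paths. The next question is how far the forming bonds have come on average, and here the mean share of their change in bond order that the two forming bonds have made at the transition state of the nitro-bearing carbon at substituted nitrogen path, 40%, and that at the transition state of the nitro-bearing carbon at terminal nitrogen path, 36%, are about the same. How evenly do the two new bonds grow on each path? The synchronicity at the transition state of the nitro-bearing carbon at terminal nitrogen path, 0.94, is larger than that at the transition state of the nitro-bearing carbon at substituted nitrogen path, 0.86.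

Now the two ring products. The reaction energy in electronic energy between the separate, relaxed molecules of the two sides at ωB97M-V/def2-TZVP//B3LYP-D3(BJ)/def2-SVP in the gas phase on the nitro-bearing carbon at terminal nitrogen path, -24.9 kcal/mol, is higher than that on the nitro-bearing carbon at substituted nitrogen path, -26.8 kcal/mol.

A second reading of the two barriers stands beside the one already given: the barrier in electronic energy above the separated molecules at B3LYP-D3(BJ)/def2-SVP in the gas phase on the nitro-bearing carbon at terminal nitrogen path, 12.8 kcal/mol, is lower than that on the nitro-bearing carbon at substituted nitrogen path, 15.8 kcal/mol.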